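The forecaster could see two drawn structures and the list of bonds that change. It could see no energy, no length and no optimised geometry. The starting material is `[CH:3]#[C:2][C@H:4]([OH:7])C#N`, in which C4 carries a hydrogen, a cyano group, the hydroxyl oxygen O7 and the alkyne carbon C2. The terminal alkyne carbon is C3. The product is `N#CC=C=CO`, and the labelled equation is `N#C[C@H:4]([C:2]#[CH:3])[OH:7]>>N#C[CH:4]=[C:2]=[CH:3][OH:7]`. Read off the drawings, O7-C4 breaks and O7-C3 forms. C2-C3 drops to a double bond and C4-C2 rises to a double bond. No bond to hydrogen changes, so the hydroxyl group moves as a whole from one end of the three-carbon unit to the other.

The forecaster reasoned that an oxygen bridging such a short carbon span would be forced into a tight four-centre arrangement with poor orbital overlap. The barrier should therefore be very high in its view. It thought that the cyano group on C4 would spread out negative charge gathering there as the oxygen leaves, and that this should take something off the barrier. The forecaster pictured the oxygen roughly equidistant from the two carbons it swaps between, and it expected both carbon-oxygen contacts to be strongly stretched, the breaking one being guessed slightly the shorter of the two. The forecaster judged that the transition state would be central.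

Now to the optimised saddle point. The reacting atoms form a ring of four atoms, and the structure has a single imaginary frequency of 563i cm-1. The new contact comes out as O7-C3 measuring 1.71 Å at the transition state, against O7-C3 measuring 1.36 Å at the product end of the path. On that distance, the blind forecast of 2.00 Å for O7-C3 at the transition state was 0.29 Å too long. The departing bond starts with O7-C4 measuring 1.41 Å at the reactant end of the path, and the saddle point has O7-C4 measuring 1.74 Å at the transition state. The forecast of 1.95 Å for O7-C4 was 0.21 Å too long.

How hard is the climb? A word on conventions comes before the energies: the level is ωB97M-V/def2-TZVP//B3LYP-D3(BJ)/def2-SVP in the gas phase and the energies are given in electronic energy, unless something else is named; a barrier is counted from the minimum at the reactant end of the path. The single-point checks on the same geometries show that keeping the structures of the saddle point and of the minima on both sides as B3LYP-D3(BJ)/def2-SVP gave them, the barrier in electronic energy above the minimum at the reactant end of the path in the gas phase is 67.3 kcal/mol at B3LYP-D3(BJ)/def2-SVP, 73.3 kcal/mol at M06-2X/def2-TZVP and 68.2 kcal/mol at ωB97M-V/def2-TZVP. The reference value is a barrier of 68.2 kcal/mol in electronic energy above the minimum at the reactant end of the path at ωB97M-V/def2-TZVP//B3LYP-D3(BJ)/def2-SVP in the gas phase. For this climb, the blind forecast of 56.0 kcal/mol for the barrier in electronic energy above the minimum at the reactant end of the path at ωB97M-V/def2-TZVP//B3LYP-D3(BJ)/def2-SVP in the gas phase was 12.2 kcal/mol too low.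

What remains is where on the path the saddle point lies, and for that the bond orders are needed; the bond orders are of Wiberg's kind, in the IAO basis and the charges are IAO charges, at B3LYP-D3(BJ)/def2-SVP. The oxygen carries an O7-C3 bond order of 0.60 at the transition state and an O7-C4 bond order of 0.60. Counted as progress, O7-C3 stands at 54% of its change in bond order, while O7-C4 stands at 40% of its change in bond order. In the carbon chain the calculation finds a C2-C3 bond order of 2.09 and a C4-C2 bond order of 1.18. On average the two forming and breaking bonds stand at 47% of their change in bond order. As to the position, the blind forecast that the transition state would be central holds: the saddle point is central.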